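The drawn step is `N[N:6](N)[CH2:4][CH2:1][CH:7]=O>>[CH2:1]=[CH2:4].N[N:6](N)[CH:7]=O`, and its reacting atoms carry an aldehyde group at one end of a two-carbon chain and a nitrogen with two amino groups at the other. A carbon-nitrogen bond forms, a carbon-carbon bond breaks, a carbon-nitrogen bond breaks and a carbon-carbon single bond becomes a double bond: this pattern the step shares with the other members of its class, steps that start from one molecule, all from two public data sets, all recomputed alike. For the class it counts which bonds change and which of them share an atom, nothing else in the molecule; no member has more than 10 non-hydrogen atoms.

What does the one starting molecule hold? The carbonyl carbon C7 bears the oxygen and one hydrogen, and its third bond runs to the methylene carbon C1. C1 is bonded to a second methylene carbon, C4, and C4 to N6. Each methylene carbon carries two hydrogens. N6 has three neighbours: C4 and the two amino nitrogens. No atom in the drawing has a formal charge, and the chain is open, with no ring in it.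

Which bonds change, and between which atoms? N6-C7 forms, a new link from the nitrogen to the carbonyl carbon. C1-C7 breaks, and C4-N6 breaks. C4-C1 rises to a double bond. At the saddle point N6, C4, C1 and C7 form a ring of four atoms.

What comes apart at the end? The one molecule gives two: ethene, `C=C`, and `N[N:6](N)[CH:7]=O`, whose formyl carbon C7 now bears N6.

Both barriers are electronic energies in the gas phase, counted from the minimum at the reactant end of the path, on geometries from B3LYP-D3(BJ)/def2-SVP.

60.1 kcal/mol at M06-2X/def2-TZVP, 60.0 kcal/mol at ωB97M-V/def2-TZVP: this step's barrier moves by -0.1 kcal/mol between the two. Among the 419 steps of its class computed alike the median move is +0.1 kcal/mol; between -1.2 kcal/mol and +1.2 kcal/mol lie eight of ten: this step lies inside that span. A small median move, +0.1 kcal/mol: the allowance is what to mind; for a next step computed alike expect the barrier at ωB97M-V/def2-TZVP within 1.3 kcal/mol of its barrier at M06-2X/def2-TZVP plus the class's median: it held in eight of ten or more of these steps. Taken as it is, this step's barrier at M06-2X/def2-TZVP misses the one at ωB97M-V/def2-TZVP by 0.1 kcal/mol; the sum with the median, 60.2 kcal/mol, is 0.2 kcal/mol off, within the allowance; for this one step adding the median widens the miss. This step belongs to the 419 steps counted.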